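Notes on one step. The forecaster had the structures, the bonds that change, the level and the medium in front of it, and no number of the calculation. The reaction as drawn: `c1c(N(C(=O)C[N:2]2CCCCC2)C)ccc(c1)Sc1ccccc1.c1([CH2:1][Br:8])ccc(F)cc1>>c1ccc(Sc2ccc(cc2)N(C(C[N+:2]2(CCCCC2)[CH2:1]c2ccc(F)cc2)=O)C)cc1.[Br-:8]`. The step is a substitution of halide by a tertiary amine. The substrate carries a six-membered saturated ring with one nitrogen, and a methylene joins that nitrogen to an amide carbonyl. The amide nitrogen bears a methyl group and an aryl ring with a phenylthio group in the para position. That ring nitrogen is N2, and it bears no hydrogen. In the fluorobenzyl bromide, C1 is the methylene between the para-fluorinated ring and Br8. N2-C1 forms and C1-Br8 breaks. In the products N2 is a positively charged nitrogen with four carbon neighbours, and Br8 is bromide.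

The forecaster reasoned that only the attraction within the ion pair would support the separating charges, and that this would cost energy at the transition state. It thought bromide would leave readily from its weak bond to carbon. It expected the ring next to C1 to spread charge at the transition state and ease the barrier. It judged that the para fluorine would have only a small effect. It reasoned that N2 should be a fairly strong donor, while the neighbouring amide-bearing methylene would trim its basicity slightly. It concluded on a figure for the barrier by weighing these against each other. For the geometry, the forecaster reasoned that benzylic transition states should be rather loose, and that the need to separate charge would push Br8 far out from C1. The forecaster expected N2 to stay somewhat back from C1, since N2 would have to become quaternary.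

Behind the energies and geometries stands the neural network potential OrbMol v2. The scale is gas-phase electronic energy, from the two partners' complex, except where stated. How high is the step? The calculation arrives at a barrier that comes to 25.1 kcal/mol. The blind guess of 20.0 kcal/mol for the barrier was 5.1 kcal/mol too low. The barrier is that of a single initial conformer.

GFN2-xTB supplied both the charges and the Wiberg bond orders. The two changing bonds come out as N2-C1 with a bond order of 0.37 at the saddle point and C1-Br8 with a bond order of 0.43. For the angle, there is N2-C1-Br8 at 162° at the saddle point.

Now the carbon-bromine bond, with C1-Br8 of length 1.97 Å in the path's first minimum and C1-Br8 at 2.61 Å at the transition state. The forecast of 2.55 Å for C1-Br8 was 0.06 Å too short. On the nitrogen side, the computed structures give an N2-C1 distance of 1.53 Å at the product end and N2-C1 at 1.97 Å in the transition structure. The forecast of 2.05 Å for N2-C1 turned out 0.08 Å too long. The potential approximates ωB97M-V/def2-TZVPD.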